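Let us start with what the forecaster could see. It had the drawn reactant `CCC[C:4]([CH2:6][CH2:1][CH:2]=[CH2:5])=[CH2:9]`, the drawn product `CCC[C:4](=[CH2:6])[CH2:9][CH2:5][CH:2]=[CH2:1]`, the list of bonds that change, the boat shape of the six-atom ring of reacting atoms, and the method. It had no energy, no length and no bond order from the calculation.

We can read the same things off the board. C1-C6 breaks. C5-C9 forms. C2-C1 rises to a double bond, and C6-C4 rises to a double bond. C5-C2 drops to a single bond, and C4-C9 drops to a single bond. The propyl group stays on C4 throughout. Written without labels, both sides are the same molecule, `C=CCCC(=C)CCC`.

From that identity the forecaster reasoned that the rearrangement is degenerate. It reasoned that the saddle point of such a process should be symmetric, so the two partial bonds should have the same length. The forecaster concluded that the transition state would be central. On the lengths, the forecaster argued that a boat should keep its two allyl fragments somewhat further apart than a chair would, and it guessed one common value for both bonds on that ground. On the barrier, the forecaster reasoned that one could start from a typical chair value for a simple hexadiene and add a penalty for the boat. It thought the eclipsed arrangement of the two fragments should cost energy against the chair. The forecaster judged that the propyl group, being a plain alkyl group, would disturb neither barrier nor geometry to any extent worth counting.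

Now we turn to the optimised structure, bond by bond. For the forming bond the saddle point shows a C5-C9 distance of 2.17 Å at the transition state, against a C5-C9 distance of 1.53 Å at the product end of the path. The blind forecast of 2.15 Å for C5-C9 at the transition state was 0.02 Å too short, which counts as a hit. For the breaking bond we start from a C1-C6 distance of 1.55 Å at the reactant end of the path and find a C1-C6 distance of 2.17 Å at the transition state. On this second length, the forecast of 2.15 Å for C1-C6 was 0.02 Å too short, which counts as a hit.

The motion over the top comes next. The structure has a single imaginary frequency of 509i cm-1, and of the stretching of the two forming and breaking bonds in the imaginary mode, C5-C9 makes up 50%.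

Before we ask how far the bonds have come, a word on definitions: charges are IAO charges and bond orders are Wiberg bond orders in the IAO basis, at B3LYP-D3(BJ)/def2-SVP. The two partial bonds carry a bond order of 0.43 for C5-C9 at the transition state and a bond order of 0.43 for C1-C6. Within the two allyl fragments we find a bond order of 1.46 for C2-C1 and a bond order of 1.46 for C5-C2 on one side, and a bond order of 1.43 for C6-C4 and a bond order of 1.43 for C4-C9 on the side that bears the propyl group. In terms of progress, C5-C9 stands at 43% of its change in bond order, and C1-C6 stands at 56% of its change in bond order. Averaged, the two forming and breaking bonds have made 49% of their change in bond order on average. We also note a synchronicity of 0.86 at the transition state, and along the path the bonds change in one stage. As to where the saddle point lies on the path, the blind forecast that the transition state would be central holds: the saddle point is central.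

The four terminal carbons can be checked for charge as well. We have C5 with a charge of -0.30 e at the reactant end of the path and C5 with a charge of -0.27 e at the transition state. Its bonding partner is C9 with a charge of -0.33 e at the reactant end of the path and C9 with a charge of -0.27 e at the transition state.

What remains is the height, and for that we fix our convention: the level is ωB97M-V/def2-TZVP//B3LYP-D3(BJ)/def2-SVP in the gas phase and the energies are given in free energy (harmonic, 1 M), unless something else is named; a barrier is counted from the reactant at its lowest located minimum. Between the two ends the calculation leaves a 1.1 kcal/mol reaction energy in free energy (harmonic, 1 M) between the separate, relaxed molecules of the two sides at ωB97M-V/def2-TZVP//B3LYP-D3(BJ)/def2-SVP in the gas phase. The climb to the boat comes out as a barrier of 44.9 kcal/mol in free energy (harmonic, 1 M) above the reactant at its lowest located minimum at ωB97M-V/def2-TZVP//B3LYP-D3(BJ)/def2-SVP in the gas phase. The blind forecast of 42.0 kcal/mol for the barrier in free energy (harmonic, 1 M) above the reactant at its lowest located minimum at ωB97M-V/def2-TZVP//B3LYP-D3(BJ)/def2-SVP in the gas phase was 2.9 kcal/mol too low.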